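`CC(=O)O[C:8]1=[C:6](C(C)(C)C)[O:9][C:1](=[O:2])[C:5]1=O`

Bonds to track: O9-C1 and C1-C5 have to break, and the drawn step forms no new bond between separate atoms: `CC(=O)O[C:8]1=[C:6](C(C)(C)C)[O:9][C:1](=[O:2])[C:5]1=O>>CC(=O)O[C:8]([C:6](C(C)(C)C)=[O:9])=[C:5]=O.[C-:1]#[O+:2]`.

As drawn, from left to right, this step is a loss of carbon monoxide from a furan-2,3-dione to an alpha-oxoketene.

Start with the reactant, `CC(=O)O[C:8]1=[C:6](C(C)(C)C)[O:9][C:1](=[O:2])[C:5]1=O`. It has one five-membered ring, and going round it the atoms run C1, C5, C8, C6, O9, with O9-C1 closing the ring. C1 is a carbonyl carbon: it carries O2 by a double bond and also holds the ring oxygen O9, which makes that end of the ring a cyclic ester. C5 is the neighbouring carbonyl carbon, a ketone in the ring with an unlabelled oxygen of its own, and C1-C5 joins these two carbonyl carbons directly. The ring's carbon-carbon double bond lies between C8 and C6. C8 bears an acetate group through the acetate's ester oxygen. C6 bears a tert-butyl group and O9. The acetate group, the tert-butyl group and the oxygen on C5 carry no changing bond.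

Now the changes. O9-C1 and C1-C5 break, which opens the ring and frees C1 with O2 as a separate molecule. O9-C6 rises to a double bond, so C6 is now a ketone carbon. C8-C6 drops to a single bond. C5-C8 rises to a double bond, so C5 is now the central carbon of a ketene, `CC(=O)OC(=C=O)C(=O)C(C)(C)C`. C1-O2 rises to a triple bond in `[C-:1]#[O+:2]`, carbon monoxide, drawn with a formal minus on C1 and a formal plus on O2.

Counted from the reactant at its lowest located minimum: electronic energies, gas phase, geometries from B3LYP-D3(BJ)/def2-SVP throughout.

Between B3LYP-D3(BJ)/def2-SVP and ωB97M-V/def2-TZVP this step's barrier moves by -0.6 kcal/mol: from 34.0 kcal/mol to 33.4 kcal/mol.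

That move has a median of -0.5 kcal/mol in its class (219 steps computed alike) and runs from -2.4 kcal/mol to +0.3 kcal/mol in eight of ten: this step lies inside that span.

The class's median move, -0.5 kcal/mol, is small: what counts on a next step of this class computed alike is the allowance: the barrier at B3LYP-D3(BJ)/def2-SVP with the median added came within 1.9 kcal/mol of the barrier at ωB97M-V/def2-TZVP in eight of ten or more of these steps.

Held against this step: the sum, 33.5 kcal/mol, lies 0.1 kcal/mol from the barrier at ωB97M-V/def2-TZVP, 33.4 kcal/mol: inside the allowance.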